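Student: How close can somebody come to the transition state of this rearrangement from the drawing alone, and where does such a reading land off the mark?

A good case to test that on. The forecaster had the two structures, `CC(C)(C)[C:4]([O:7][CH2:3][CH:6]=[CH2:5])=[CH2:1]` and `CC(C)(C)[C:4](=[O:7])[CH2:1][CH2:5][CH:6]=[CH2:3]`, the list of the bonds that change, the chair shape of the reacting ring, and the method that was going to be used. It had no energy, no length and no bond order from the calculation.

Let us read the drawing as it did. The oxygen O7 links the vinyl carbon C4 to the allyl methylene C3. C4 carries the tert-butyl group and a double bond to the methylene C1. On the allyl side C3 is joined to C6, and C6 has a double bond to the terminal C5. In the product C1-C5 is a new bond and O7-C3 is lost. C4-O7 rises to a double bond, and so the ketone appears. C3-C6 rises to a double bond. C1-C4 drops to a single bond, and C6-C5 drops to a single bond. The six reacting atoms form a ring of six atoms at the transition state, a chair.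

Now the reasoning toward the guesses. The forecaster noted that the tert-butyl group sits on C4, and it reasoned that the group should neither strongly block nor strongly assist the bond changes. It thought that the group would help C4 to carry partial positive character as the oxygen-allyl bond loosens. The forecaster therefore expected a barrier somewhat under that of the unsubstituted parent ether. For the geometry, the forecaster pictured a ring in which the carbon-oxygen bond would be partly stretched and the new carbon-carbon contact would still be long. It reasoned that the two carbon ends should approach only as closely as the electron shift needs. On the position of the saddle point, the forecaster argued that the release of energy on going from enol ether to ketone would pull it somewhat toward the reactant side, but that both bonds would be substantially changed, so it guessed a central one.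

Then the calculation, starting with the geometry. The breaking bond starts as O7-C3 measuring 1.42 Å at the reactant end of the path, and the optimised saddle point has O7-C3 measuring 1.88 Å at the transition state. For this bond, the forecast of 1.92 Å for O7-C3 is 0.04 Å longer than the calculated value and counts as a hit. The carbon-carbon contact appears as C1-C5 measuring 2.37 Å, on its way to C1-C5 measuring 1.55 Å at the product end of the path. The blind forecast of 2.25 Å for C1-C5 at the transition state is 0.12 Å shorter than the calculated value and counts as a hit.

How far have the bonds come at that point? A convention is needed for this: the charges are IAO charges and the bond orders are of Wiberg's kind, in the IAO basis, at B3LYP-D3(BJ)/def2-SVP. By that count, O7-C3 has made 50% of its change in bond order at the transition state, and C1-C5 has made 31% of its change in bond order. For the pair, the two forming and breaking bonds have made 41% of their change in bond order on average. As to where the saddle point lies, the blind forecast that the transition state would be central holds: this is a central transition state.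

The energy remains, and it also needs its convention: energies are given in electronic energy at ωB97M-V/def2-TZVP//B3LYP-D3(BJ)/def2-SVP in the gas phase, unless something else is named, and a barrier is counted from the minimum at the reactant end of the path. The product end of the path corresponds to a -18.9 kcal/mol reaction energy in electronic energy between the minima at the two ends of the path at ωB97M-V/def2-TZVP//B3LYP-D3(BJ)/def2-SVP in the gas phase. The climb to the chair comes out as a 33.4 kcal/mol barrier in electronic energy above the minimum at the reactant end of the path at ωB97M-V/def2-TZVP//B3LYP-D3(BJ)/def2-SVP in the gas phase. On the height, the blind forecast of 26.0 kcal/mol for the barrier in electronic energy above the minimum at the reactant end of the path at ωB97M-V/def2-TZVP//B3LYP-D3(BJ)/def2-SVP in the gas phase lies 7.4 kcal/mol under the calculated value.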